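Let us begin with what the forecaster has on the board: the two molecules, the product, and the bonds that change. The numbers of the calculation stay hidden from it. We write the step out in full: `O=C[C:3]#[N+:6][S-:9].CS[CH:1]=[CH2:2]>>CS[C@@H:1]1[S:9][N:6]=[C:3](C=O)[CH2:2]1`. The step drawn here, read from left to right, is a 1,3-dipolar cycloaddition of a nitrile sulfide to an alkene. Partner A is `O=C[C:3]#[N+:6][S-:9]`, which bears C3, N6 and S9, and partner B is `[CH2:2]=[CH:1]SC`, which bears C1 and C2.

We read the drawing slowly. C3 carries the formyl group and is drawn triple to N6, and N6 carries S9 at the end of the chain. C1 carries the methylthio group and is drawn double to C2, a methylene end. On the right, C3-C2 and S9-C1 are the two new bonds, C2-C1 drops to a single bond, and C3-N6 is drawn double. The drawn product holds a five-membered ring.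

Now we follow the forecaster. The forecaster reasoned that the formyl group would pull electrons from the dipole and make C3 the electrophilic end. The forecaster expected the methylthio group on C1 to donate electrons and make C2 nucleophilic. So C2 should attack C3, and the forecaster reasoned that S9-C1 would trail behind. The forecaster judged that C3-C2 would be fairly short at the transition state, and that S9-C1 would stay long. The larger radius of sulfur should add to that length. The forecaster pictured the dipole as reactive and short-lived, with a small frontier-orbital gap. Pairing such a dipole with an alkene rich in electrons should lower the barrier further. The forecaster reasoned that a strongly exothermic step would have a transition state close to the reactants, and that this transition state would be early.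

Let us turn to the energies. The level is M06-2X/def2-TZVP//B3LYP-D3(BJ)/def2-SVP in the gas phase and the energies are given in electronic energy, unless something else is named; a barrier is counted from the separated molecules. Across the whole step, the calculation arrives at a reaction energy in electronic energy between the separate, relaxed molecules of the two sides at M06-2X/def2-TZVP//B3LYP-D3(BJ)/def2-SVP in the gas phase that comes to -53.6 kcal/mol. Now the height of the saddle point. In the calculation, keeping the structures of the saddle point and of the minima on both sides as B3LYP-D3(BJ)/def2-SVP gave them, the barrier in electronic energy above the separated molecules in the gas phase is 3.8 kcal/mol at B3LYP/6-31G(d), 3.1 kcal/mol at ωB97X-D/6-311+G(d,p) and 3.7 kcal/mol at M06-2X/def2-TZVP. The blind forecast of 9.5 kcal/mol for the barrier in electronic energy above the separated molecules at M06-2X/def2-TZVP//B3LYP-D3(BJ)/def2-SVP in the gas phase came out 5.8 kcal/mol too high.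

What does it cost to bring the partners into shape? Partner A needs 9.8 kcal/mol of electronic energy to distort partner A into its transition-state shape at B3LYP-D3(BJ)/def2-SVP in the gas phase. Partner B needs 2.1 kcal/mol of electronic energy to distort partner B into its transition-state shape at B3LYP-D3(BJ)/def2-SVP in the gas phase. Against these stands an electronic interaction energy of -14.9 kcal/mol between the two distorted partners at the transition state at B3LYP-D3(BJ)/def2-SVP in the gas phase.

We go to the geometry, and we take the ring of the product as our yardstick. That ring has a C3-C2 distance of 1.51 Å at the product end of the path and an S9-C1 distance of 1.88 Å. At the saddle point, the optimised structure has a C3-C2 distance of 2.18 Å at the transition state. The forecast of 2.17 Å for C3-C2 came out 0.01 Å too short, which counts as a hit. The sulfur end of the same structure shows an S9-C1 distance of 3.40 Å. The forecast of 2.65 Å for S9-C1 came out 0.75 Å too short.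

How far have the bonds come at that point? Bond orders are Wiberg bond orders in the IAO basis and charges are IAO charges, at B3LYP-D3(BJ)/def2-SVP. Along the path the bonds change in one stage, and along the path C3-C2 changes before S9-C1. The saddle point carries a C3-C2 bond order of 0.28 at the transition state and an S9-C1 bond order of 0.10, and the two drawn multiple bonds stand at a C3-N6 bond order of 2.07 and a C2-C1 bond order of 1.63. Charge has moved between the molecules as well: partner A has taken up 0.16 e of charge at the transition state, and partner B has given up 0.16 e of charge at the transition state. Measured against the whole path, C3-C2 has made 28% of its change in bond order at the transition state, and S9-C1 has made 11% of its change in bond order. On average the two forming bonds stand at 19% of their change in bond order. The blind forecast that the transition state would be early holds: the transition state is early.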